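The question is how high the barrier of `CO[C:9]1=[CH:7][CH2:8][S:5][CH:4]=[CH:6]1>>CO/[C:9]([CH:7]=[CH2:8])=[CH:6]/[CH:4]=[S:5]` is, how long the breaking bond is at the transition state, and how the transition state stands between the two ends of the path.

On seeing the structures, the forecaster reasoned from the carbon-sulfur double bond of the product, which it judged a weak, high-energy unit. The step drawn here, read from left to right, is a six-electron ring opening of a 2H-thiopyran, in which the bond from sulfur to the saturated ring carbon breaks, to an open-chain thiocarbonyl compound with a cis middle double bond. The ring of the reactant has six atoms: S5, C4, C6, C9, C7 and C8. In it, S5 is bound to C4 and to the methylene carbon C8, and a methoxy group sits on C9. In the product, C8 is a terminal methylene carbon, S5 is doubly bound to C4, and the methoxy group stays on C9. As drawn, S5-C8 breaks.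

The forecaster argued that a carbon-sulfur double bond was a poor exchange for a carbon-sulfur single bond plus a further carbon-carbon double bond, a mistaken tally, since on balance the opening trades only a carbon-sulfur σ bond for a carbon-sulfur π bond. The forecaster concluded that the opening should be noticeably uphill. The forecaster reasoned that an uphill opening would pass through a transition state resembling the open product. S5-C8 should then be stretched well beyond its single-bond length at that point. The methoxy group on C9 was thought to be a donor that should lower the barrier a little. The forecaster concluded that the uphill drive should raise the barrier against that effect.

Now to the calculation. The path has a single stage. Along this path the breaking bond begins as S5-C8 at 1.84 Å at the reactant end of the path and reaches S5-C8 at 2.64 Å at the transition state. On that distance, the forecast of 2.35 Å for S5-C8 is 0.29 Å shorter than the calculated value.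

The charges are IAO charges and the bond orders are of Wiberg's kind, in the IAO basis, at B3LYP-D3(BJ)/def2-SVP. Turning to the two atoms of the breaking bond, the calculation has S5 with a charge of 0.17 e at the reactant end of the path against S5 with a charge of -0.08 e at the transition state. The methylene carbon shows C8 with a charge of -0.30 e at the reactant end of the path against C8 with a charge of -0.20 e at the transition state. Three bonds of the ring appear as S5-C4 with a bond order of 1.56, C8-C7 with a bond order of 1.62 and C9-C6 with a bond order of 1.37. The two remaining carbon-carbon bonds of the ring appear as C7-C9 with a bond order of 1.22 and C6-C4 with a bond order of 1.38. The bond that breaks appears as S5-C8 with a bond order of 0.28, and S5-C8 has covered 78% of the way to its product bond order. The blind forecast that the transition state would be late holds: this is a late transition state.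

For the energies, here the level is ωB97M-V/def2-TZVP//B3LYP-D3(BJ)/def2-SVP in the gas phase, energies are told in free energy (low modes after Grimme, 1 atm) and a barrier is measured from the minimum at the reactant end of the path, save where something else is named. The opening carries a 23.2 kcal/mol reaction energy between the minima at the two ends of the path, in free energy (low modes after Grimme, 1 atm) at ωB97M-V/def2-TZVP//B3LYP-D3(BJ)/def2-SVP in the gas phase. On the way there the step has to pass a barrier that comes to 26.9 kcal/mol above the minimum at the reactant end of the path, in free energy (low modes after Grimme, 1 atm) at ωB97M-V/def2-TZVP//B3LYP-D3(BJ)/def2-SVP in the gas phase. The blind forecast of 30.0 kcal/mol for the barrier in free energy (low modes after Grimme, 1 atm) above the minimum at the reactant end of the path at ωB97M-V/def2-TZVP//B3LYP-D3(BJ)/def2-SVP in the gas phase lies 3.1 kcal/mol over the calculated value.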